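The bonds in question stand in the drawn step: `C[C:5]([CH:2]=[CH2:8])=[CH2:7].Fc1ccc(C[CH:1]=[O:9])cc1>>C[C:5]1=[CH:2][CH2:8][C@H:1](Cc2ccc(F)cc2)[O:9][CH2:7]1`. C8-C1 forms, and C7-O9 forms. These two new bonds close a six-membered ring through C7, C5, C2, C8, C1 and O9. C1-O9 drops to a single bond, C5-C7 drops to a single bond, and C8-C2 drops to a single bond, while C2-C5 rises to a double bond. At the transition state the reacting atoms form a ring of six atoms, and its shape is endo. The step drawn here, read from left to right, is a hetero-Diels-Alder reaction of a diene with a heterodienophile.

What has to be known next? How high is the saddle point, in what kind of energy, and counted from where? Before any number, the terms have to be fixed: what follows is electronic energy at ωB97M-V/def2-TZVP on geometries from B3LYP-D3(BJ)/def2-SVP in the gas phase, with each barrier counted from the separated molecules, wherever nothing else is named. On those terms the calculation arrives at a barrier that comes to 24.8 kcal/mol in electronic energy above the separated molecules at ωB97M-V/def2-TZVP//B3LYP-D3(BJ)/def2-SVP in the gas phase.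

Is that bare figure the one to quote? The next kind of energy carries the zero-point term, and there the climb is a barrier that comes to 26.8 kcal/mol in electronic energy with zero-point energy above the separated molecules at ωB97M-V/def2-TZVP//B3LYP-D3(BJ)/def2-SVP in the gas phase. Enthalpy comes next, with a barrier that comes to 25.9 kcal/mol in enthalpy above the separated molecules at ωB97M-V/def2-TZVP//B3LYP-D3(BJ)/def2-SVP in the gas phase.

The free energy of activation is the difference in Gibbs free energy between the saddle point and the starting state, the quantity that enters the rate of a step at a given temperature and standard state. What does it come to here? The harmonic treatment gives a barrier that comes to 40.9 kcal/mol in free energy (harmonic, 1 atm) above the separated molecules at ωB97M-V/def2-TZVP//B3LYP-D3(BJ)/def2-SVP in the gas phase. With the low modes handled after Grimme, the count is a barrier that comes to 41.3 kcal/mol in free energy (low modes after Grimme, 1 atm) above the separated molecules at ωB97M-V/def2-TZVP//B3LYP-D3(BJ)/def2-SVP in the gas phase. Does the standard state matter? The molar standard state brings a barrier that comes to 39.0 kcal/mol in free energy (harmonic, 1 M) above the separated molecules at ωB97M-V/def2-TZVP//B3LYP-D3(BJ)/def2-SVP in the gas phase. Its counterpart with the Grimme treatment is a barrier that comes to 39.4 kcal/mol in free energy (low modes after Grimme, 1 M) above the separated molecules at ωB97M-V/def2-TZVP//B3LYP-D3(BJ)/def2-SVP in the gas phase. The passage from bare energy to free energy can also be read as a shift: at B3LYP-D3(BJ)/def2-SVP in the gas phase, free energy (harmonic, 1 M) in place of electronic energy raises the barrier, counted from the separated molecules, by 14.2 kcal/mol.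

One question remains: from where is the climb counted? The two molecules can stand apart, or they can sit in the complex that they form. From the complex, the calculation finds a barrier that comes to 27.6 kcal/mol in electronic energy above the complex of the two partners at ωB97M-V/def2-TZVP//B3LYP-D3(BJ)/def2-SVP in the gas phase. The free-energy count from that same complex is a barrier that comes to 32.2 kcal/mol in free energy (harmonic, 1 M) above the complex of the two partners at ωB97M-V/def2-TZVP//B3LYP-D3(BJ)/def2-SVP in the gas phase. How far apart do the two zeros lie? Counted from the complex of the two partners the barrier in electronic energy at B3LYP-D3(BJ)/def2-SVP in the gas phase is 4.6 kcal/mol higher than counted from the separated molecules. The depth of the complex is no sharp number here: in a double-zeta basis close partners borrow each other's basis functions, and that lowers both the complex and the transition state by a few kcal/mol against the separated molecules.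

Where does the step lead? The path has a reaction energy of -21.3 kcal/mol in electronic energy between the minima at the two ends of the path at ωB97M-V/def2-TZVP//B3LYP-D3(BJ)/def2-SVP in the gas phase. It also has a reaction energy of -20.7 kcal/mol in electronic energy between the minima at the two ends of the path at B3LYP-D3(BJ)/def2-SVP in the gas phase.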